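The bonds to make and break stand in `COC(=O)[C:7](/[CH:2]=[CH:8]/c1ccncc1)=[N+:3]=[N-:4]>>COC(=O)[C:7]1=[CH:2][C@@H:8](c2ccncc2)[N:4]=[N:3]1`: C8-N4 forms, C2-C7 rises to a double bond, and C8-C2 and C7-N3 each drop to a single bond. N3-N4 is drawn double on both sides. On the left, C7 carries the ester group and the diazo unit, with a formal positive charge on N3 and a formal negative charge on N4. C2 joins C7 to C8, and C8 bears the pyridine ring. On the right no formal charges are drawn. There C8 has a hydrogen, the pyridine ring and a bond to N4, and C7, C2, C8, N4 and N3 make up a five-membered ring.

As drawn, from left to right, this step is a 1,5-electrocyclisation of a vinyldiazo compound to a 3H-pyrazole.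

The saddle point of this step and the minima on both sides were optimised at B3LYP-D3(BJ)/def2-SVP. Every other level in this text is a single point on those geometries. What happens to the barrier of this one saddle point from level to level, and how far apart do the numbers lie? What follows is electronic energy at B3LYP-D3(BJ)/def2-SVP in the gas phase wherever nothing else is named, with each barrier counted from the reactant at its lowest located minimum.

Which way does the barrier go with a change of basis set alone?

Going from B3LYP-D3(BJ)/def2-SVP to B3LYP-D3(BJ)/6-31G(d)//B3LYP-D3(BJ)/def2-SVP, in electronic energy in the gas phase, lowers the barrier, counted from the reactant at its lowest located minimum, by 2.7 kcal/mol.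

And what does a change of functional on the same basis set do?

Going from B3LYP-D3(BJ)/def2-SVP to PBE0-D3(BJ)/def2-SVP//B3LYP-D3(BJ)/def2-SVP, in electronic energy in the gas phase, moves the barrier, counted from the reactant at its lowest located minimum, by 0.1 kcal/mol, which counts as about the same.

There remains the level that differs from the geometry's own in both functional and basis set. Which way does the barrier go there?

Going from B3LYP-D3(BJ)/def2-SVP to PBE0-D3(BJ)/def2-TZVP//B3LYP-D3(BJ)/def2-SVP, in electronic energy in the gas phase, lowers the barrier, counted from the reactant at its lowest located minimum, by 1.1 kcal/mol.

With the shifts settled, how high is the barrier at each level?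

On the geometries optimised at B3LYP-D3(BJ)/def2-SVP, the saddle point's and those of the minima on both sides, the barrier in electronic energy above the reactant at its lowest located minimum in the gas phase comes to 28.2 kcal/mol at B3LYP-D3(BJ)/def2-SVP, 25.5 kcal/mol at B3LYP-D3(BJ)/6-31G(d), 28.3 kcal/mol at PBE0-D3(BJ)/def2-SVP and 27.1 kcal/mol at PBE0-D3(BJ)/def2-TZVP.

The two ends of the step remain. How does the product side stand against the reactant side at these same levels, taken in the same order? The calculation finds a reaction energy in electronic energy between the separate, relaxed molecules of the two sides at B3LYP-D3(BJ)/def2-SVP in the gas phase that comes to 8.5 kcal/mol. Next comes a reaction energy in electronic energy between the separate, relaxed molecules of the two sides at B3LYP-D3(BJ)/6-31G(d)//B3LYP-D3(BJ)/def2-SVP in the gas phase that comes to 4.5 kcal/mol. Beside it stands a reaction energy in electronic energy between the separate, relaxed molecules of the two sides at PBE0-D3(BJ)/def2-SVP//B3LYP-D3(BJ)/def2-SVP in the gas phase that comes to 4.3 kcal/mol. The last of the four is a reaction energy in electronic energy between the separate, relaxed molecules of the two sides at PBE0-D3(BJ)/def2-TZVP//B3LYP-D3(BJ)/def2-SVP in the gas phase that comes to 2.8 kcal/mol.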